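Let us begin with what stands on the board. The molecule `O=C[C:4]([CH:3]=[CH2:9])=[CH2:7]` carries an aldehyde group on C4, and C4 sits between two unsaturated arms: one ends in the methylene C7, the other runs through C3 to the methylene C9. In `c1cc(C[CH:8]=[O:1])ccn1`, C8 is an aldehyde carbon with O1 on it, and a methylene links C8 to a pyridine ring.

The step we want to think about is `O=C[C:4]([CH:3]=[CH2:9])=[CH2:7].c1cc(C[CH:8]=[O:1])ccn1>>O=C[C:4]1=[CH:3][CH2:9][O:1][C@@H:8](Cc2ccncc2)[CH2:7]1`. Two bonds must form: C7-C8 and C9-O1. Reading the product, we see C8-O1, C7-C4 and C3-C9 each drop to a single bond, and C4-C3 rises to a double bond. The product holds a new ring of six atoms: C4, C3, C9, O1, C8 and C7.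

The step drawn here, read from left to right, is a hetero-Diels-Alder reaction of a diene with a heterodienophile.

We have the saddle point and the minima on both sides optimised at B3LYP-D3(BJ)/def2-SVP. At the saddle point the reacting atoms form a ring of six atoms, and its shape is endo. Every other level is a single point on those structures. How high is the barrier? And how far does that number differ from level to level?

The level is B3LYP-D3(BJ)/def2-SVP in the gas phase, the energies are given in electronic energy and a barrier is counted from the separated molecules, unless something else is named.

We start with the shifts, taking first the level that shares its basis set with the geometry's own. With B3LYP-D3(BJ)/def2-SVP as the reference, ωB97X-D/def2-SVP//B3LYP-D3(BJ)/def2-SVP gives a barrier, counted from the separated molecules, that is 3.7 kcal/mol higher, in electronic energy in the gas phase. Now we keep that functional and change the basis set. With B3LYP-D3(BJ)/def2-SVP as the reference, ωB97X-D/6-311+G(d,p)//B3LYP-D3(BJ)/def2-SVP gives a barrier, counted from the separated molecules, that is 5.6 kcal/mol higher, in electronic energy in the gas phase.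

Now the barriers themselves, in the same sequence. The calculation finds a barrier that comes to 14.8 kcal/mol in electronic energy above the separated molecules at B3LYP-D3(BJ)/def2-SVP in the gas phase. The next entry on our board is a barrier that comes to 18.5 kcal/mol in electronic energy above the separated molecules at ωB97X-D/def2-SVP//B3LYP-D3(BJ)/def2-SVP in the gas phase. Beneath it we write a barrier that comes to 20.4 kcal/mol in electronic energy above the separated molecules at ωB97X-D/6-311+G(d,p)//B3LYP-D3(BJ)/def2-SVP in the gas phase.

What about the step as a whole, from the two molecules to the ring? We begin with a reaction energy that comes to -31.4 kcal/mol in electronic energy between the separate, relaxed molecules of the two sides at B3LYP-D3(BJ)/def2-SVP in the gas phase. The second entry is a reaction energy that comes to -37.0 kcal/mol in electronic energy between the separate, relaxed molecules of the two sides at ωB97X-D/def2-SVP//B3LYP-D3(BJ)/def2-SVP in the gas phase. The third is a reaction energy that comes to -32.4 kcal/mol in electronic energy between the separate, relaxed molecules of the two sides at ωB97X-D/6-311+G(d,p)//B3LYP-D3(BJ)/def2-SVP in the gas phase.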